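The reactant `C[C:5]1=[C:2](N)C[C:7](=O)[O:9]1` is a five-membered unsaturated lactone. The ring oxygen O9 joins the carbonyl carbon C7 to C5, which carries a methyl group. C5 is double-bonded to C2, which bears the amino group, and one methylene carbon links C2 back to C7. In the product `C[C:5](=[O:9])[C:2]1(N)C[C:7]1=O` the acyl carbon has moved from oxygen to carbon. C7-O9 breaks and C7-C2 forms, which closes a three-membered ring of C2, the methylene carbon and C7. C5-C2 drops to a single bond, and C5-O9 rises to a double bond, so that C5 ends as the carbonyl carbon of an acetyl group on C2. The four reacting atoms C2, C5, O9 and C7 make up a four-membered ring at the transition state.

What would one expect from the structures alone? The forecaster reasoned that C2 is the nucleophilic end of an enol ester and that the amino group adds some donor character, but it was probably mistaken about C2, since the amino group is a stronger donor than O9 and should make C5 the nucleophilic end. It thought of the carbonyl carbon C7 as the electrophile, which the ring should hold close to C2. The forecaster therefore expected the new carbon-carbon bond to be built first, and it reasoned that the carbon-oxygen bond would stretch and part only afterwards. It expected a single saddle point, and it expected the path across it to run in two stages. The forecaster judged the product to be much the costlier structure, so it expected a late transition state. It reasoned that the barrier should exceed that energy difference and should also carry the price of cleaving an ester bond unassisted.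

Two conventions are needed for the path itself: by bond order is meant the Wiberg bond order in the IAO basis, by charge the IAO charge, and energies are given in electronic energy at B3LYP-D3(BJ)/def2-SVP in the gas phase, unless something else is named, and a barrier is counted from the minimum at the reactant end of the path.

At the reactant end of the path the thing to look at is how C7 stands toward its two partners, O9 and C2. The calculation gives this starting position: 1% into the stretch of the path in which the bonds change, the electronic energy at B3LYP-D3(BJ)/def2-SVP in the gas phase stands at 17.0 kcal/mol above the minimum at the reactant end of the path; C7-C2 is 2.24 Å long (bond order 0.02), C7-O9 is 1.40 Å long (0.95).

Next comes the question of where the top of the path lies. According to the calculation, the transition state comes at 77% of the stretch of the path in which the bonds change. On its character: the blind forecast that the transition state would be late holds: judged by how far the bond changes have come, the transition state is late.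

How do the two bonds to C7 stand relative to each other at that point? The calculation finds that at the transition state, C7-C2 is less advanced than C7-O9. Along the whole stretch, C7-O9 reaches half of its change at 48% of the stretch of the path in which the bonds change, whereas C7-C2 reaches half of its change at 80% of that stretch. On the sequence: the blind forecast that C7-C2 would change before C7-O9 along the path does not hold: along the path C7-O9 changes before C7-C2. On the form of the path: the forecast that the path would run in two stages does not hold: along the path the bonds change in one stage.

Beyond the saddle point the same two distances from C7 are worth inspecting once again, now near the product end. There, 98% into the stretch of the path in which the bonds change, the electronic energy at B3LYP-D3(BJ)/def2-SVP in the gas phase stands at 46.4 kcal/mol above the minimum at the reactant end of the path; C7-C2 is 1.61 Å long (bond order 0.75), C7-O9 is 2.50 Å long (0.05).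

There remains the height of the climb. The calculation gives a 54.6 kcal/mol barrier in electronic energy above the minimum at the reactant end of the path at B3LYP-D3(BJ)/def2-SVP in the gas phase. Single-point energies on the same geometries give a 55.5 kcal/mol barrier in electronic energy above the minimum at the reactant end of the path at ωB97M-V/def2-TZVP//B3LYP-D3(BJ)/def2-SVP in the gas phase. On the height of the barrier: the blind forecast of 48.0 kcal/mol for the barrier in electronic energy above the minimum at the reactant end of the path at B3LYP-D3(BJ)/def2-SVP in the gas phase came out 6.6 kcal/mol too low.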